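`CC[CH:2]=[C:3]=O.FC(F)(F)c1cccc([CH:5]=[O:7])c1`

How does the barrier of this ring closure change when the group on C2 is swapped, and what else changes along with it?

Let us start at that one position. C2 is the place that varies, and four groups are tried there: ethyl, methylthio, fluoro and chloro. The four partners that carry them are `CCC=C=O`, `CSC=C=O`, `O=C=CF` and `O=C=CCl`. Each of them meets the same aldehyde, `O=Cc1cccc(C(F)(F)F)c1`, with its trifluoromethyl group on the benzene ring. Write out one member in full, the ethyl one, and you have the skeleton of all four: `CC[CH:2]=[C:3]=O.FC(F)(F)c1cccc([CH:5]=[O:7])c1>>CC[C@H:2]1[C:3](=O)[O:7][C@@H:5]1c1cccc(C(F)(F)F)c1`.

The labels C2, C3, C5 and O7 mean the same atoms in every member. C2 and C3 are the two carbons of the cumulated unit, and C3 carries its oxygen. C5 is the aldehyde carbon and O7 is the aldehyde oxygen. C2-C5 forms and C3-O7 forms, and these are the two new bonds. C2-C3 drops to a single bond, and C5-O7 drops to a single bond. The product as drawn has a four-membered ring with one oxygen in it and a carbonyl group beside that oxygen.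

What differs, then? Only the group on C2, and C2 is itself one end of C2-C5 and a neighbour of C3. As drawn, the members fall into three kinds by the atom joined to C2: carbon in the ethyl member, sulfur in the methylthio member, and a halogen in the fluoro and chloro members.

That leaves some plain questions. How high is each barrier? Which other quantity changes from member to member along with it? And what does the transition state look like in each case?

Start with the climb itself, and first with the convention: what follows is electronic energy at ωB97M-V/def2-TZVP on geometries from B3LYP-D3(BJ)/def2-SVP in the gas phase wherever nothing else is named, with each barrier counted from the separated molecules. The calculation arranges the members in rising order of the barrier in electronic energy above the separated molecules at ωB97M-V/def2-TZVP//B3LYP-D3(BJ)/def2-SVP in the gas phase: the fluoro member, 11.1 kcal/mol; the chloro member, 16.4 kcal/mol; the methylthio member, 20.5 kcal/mol; the ethyl member, 22.7 kcal/mol. These members span a range of 11.6 kcal/mol between the lowest and the highest value of the barrier in electronic energy above the separated molecules at ωB97M-V/def2-TZVP//B3LYP-D3(BJ)/def2-SVP in the gas phase in the series.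

Now the reaction energies. They come in rising order of the reaction energy in electronic energy between the separate, relaxed molecules of the two sides at ωB97M-V/def2-TZVP//B3LYP-D3(BJ)/def2-SVP in the gas phase: the fluoro member, -41.7 kcal/mol; the chloro member, -34.8 kcal/mol; the ethyl member, -32.3 kcal/mol; the methylthio member, -29.3 kcal/mol. Does the reaction energy go along with the barrier here?

Among the four members, in five of the six pairs that differ in both, the lower barrier in electronic energy above the separated molecules at ωB97M-V/def2-TZVP//B3LYP-D3(BJ)/def2-SVP in the gas phase goes with the lower reaction energy between the separate, relaxed molecules of the two sides, in the other one with the higher.

Now the transition state itself. Take the two new bonds one at a time. At C2-C5, the optimised structures run in rising order of the length of C2-C5 at the transition state: the ethyl member, 2.55 Å, and the fluoro member, 2.57 Å, and the chloro member, 2.58 Å, about the same; the methylthio member, 2.68 Å. Turning to C3-O7, the distances stand in rising order of the length of C3-O7 at the transition state: the ethyl member, 1.63 Å, and the chloro member, 1.64 Å, about the same; the methylthio member, 1.70 Å; the fluoro member, 1.76 Å. Does the C3-O7 distance at the transition state go along with the barrier?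

Among the four members, in four of the five pairs that differ in both, the lower barrier in electronic energy above the separated molecules at ωB97M-V/def2-TZVP//B3LYP-D3(BJ)/def2-SVP in the gas phase goes with the longer C3-O7 distance at the transition state, in the other one with the shorter; in one further pair the barrier differs though that distance does not.

The next quantity needs a convention of its own: bond orders are Wiberg bond orders in the IAO basis, at B3LYP-D3(BJ)/def2-SVP. How far have the two new bonds come in each member? The two forming bonds have made 41% of their change in bond order on average at the transition state of the ethyl member, and the two forming bonds have made 31% of their change in bond order on average at the transition state of the methylthio member. For the two halogen members, the two forming bonds have made 29% of their change in bond order on average at the transition state of the fluoro member, and the two forming bonds have made 37% of their change in bond order on average at the transition state of the chloro member. Does that share go along with the barrier?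

Among the four members, in three of the four pairs that differ in both, the lower barrier in electronic energy above the separated molecules at ωB97M-V/def2-TZVP//B3LYP-D3(BJ)/def2-SVP in the gas phase goes with the smaller mean share of their change in bond order that the two forming bonds have made at the transition state, in the other one with the larger; in two further pairs the barrier differs though that share does not.

Each member also has its own place on its path. The transition state of the ethyl member is central, and the transition state of the methylthio member is early. Among the halogen members, the transition state of the fluoro member is early, and the transition state of the chloro member is early.

Which of the two new bonds has come further? In the first of the members we wrote out, at the transition state of the ethyl member, C3-O7 is further along than C2-C5. Two others can be read the same way: C3-O7 is further along than C2-C5 at the transition state of the chloro member, and C3-O7 is further along than C2-C5 at the transition state of the methylthio member.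

One last question remains: how evenly do the two new bonds change in each member? The calculation ranks the members in rising order of the synchronicity at the transition state: the methylthio member, 0.47; the chloro member, 0.57; the fluoro member, 0.63, and the ethyl member, 0.64, about the same.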